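`C[CH:1]=[CH2:6].CC[C:7](=O)[C:3]#N`

Which atoms stand in the ring where the bonds change? At the saddle point, C1, C3, C7 and C6 make up a ring of four reacting atoms. The reaction as drawn is `C[CH:1]=[CH2:6].CC[C:7](=O)[C:3]#N>>CC[C:7](=O)[CH2:6][CH:1](C)[C:3]#N`.

Two carbon-carbon bonds form, a carbon-carbon bond breaks and a carbon-carbon double bond becomes a single bond: this step and the other members of its class, steps that start from two molecules, taken from a public data set and computed anew, share this pattern of bonds. In the steps of one class the same bonds change and the same ones share an atom; the members have at most 10 non-hydrogen atoms.

What are the two molecules? The first, `[CH2:6]=[CH:1]C`, is propene. Its C1 is the inner carbon of the double bond and bears a methyl group and one hydrogen, and C6 is the methylene end. The second, `CC[C:7](=O)[C:3]#N`, is propanoyl cyanide. Its C7 is the carbonyl carbon and bears the oxygen, an ethyl group and C3, the carbon of the cyano group.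

Which bonds change, and between which atoms? C7-C3 breaks, parting the cyano group from the carbonyl carbon. C1-C3 forms, joining the cyano carbon to the inner alkene carbon. C6-C7 forms, joining the methylene end to the carbonyl carbon. C1-C6 drops to a single bond.

What is new in the product, `CC[C:7](=O)[CH2:6][CH:1](C)[C:3]#N`? C7 now bears C6 in place of the cyano group, C6 is a methylene link between C7 and C1, and C1 now bears the cyano group.

In this class two molecules meet at the saddle point; its barriers here are measured from the separated molecules, at B3LYP-D3(BJ)/def2-SVP, gas phase, on that level's own geometries and harmonic frequencies. To the electronic barrier is added the change in zero-point energy, the energy that a molecule's vibrations keep even at absolute zero. This step's barrier goes from 46.1 kcal/mol in electronic energy to 47.1 kcal/mol with zero-point energy: by +1.0 kcal/mol. In the 186 steps counted for this class the median correction is +0.9 kcal/mol, four in five from +0.1 kcal/mol to +1.5 kcal/mol; this step's correction lies inside that range. To estimate a further step of this class, add 0.9 kcal/mol to its electronic barrier and expect to be within 0.8 kcal/mol, as for at least four in five counted steps. Here: 47.0 kcal/mol by the sum, 47.1 kcal/mol by the calculation: 0.1 kcal/mol apart, inside the margin.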